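`FC(F)[c:8]1c[cH:5][cH:4][cH:9][c:11]1[O:3][CH2:12][CH:2]=[CH2:1]`

Two bonds carry this step: C9-C1 forms and O3-C12 breaks. The starting material is the allyl aryl ether `FC(F)[c:8]1c[cH:5][cH:4][cH:9][c:11]1[O:3][CH2:12][CH:2]=[CH2:1]`, with the allyl chain hanging on O3 through C12 and the difluoromethyl group on C8, the ring carbon on the other side of C11. C9 is the ring position next to C11 that still holds a hydrogen, and C1 is the terminal carbon of the allyl chain. When these two join and the oxygen lets go of C12, the allyl piece ends up attached through the opposite end. Along the way C11-O3 rises to a double bond, C12-C2 rises to a double bond, and C2-C1 drops to a single bond. The product is the ketone `FC(F)[C:8]1=C[CH:5]=[CH:4][C@@H:9]([CH2:1][CH:2]=[CH2:12])[C:11]1=[O:3]`, in which C9 has become a carbon with four single bonds and carries both its hydrogen and the allyl group. The benzene ring of the ether is drawn in the product as a cyclohexadienone.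

At the saddle point the atoms C9, C1, C2, C12, O3 and C11 make up a ring of six, and the calculation describes its shape as a chair. Bonds in the carbon ring beyond these six atoms change as well.

What a synthetic chemist wants from such a result is the height of the barrier. How high is it at the level that produced the geometries? What do the other levels give on those same geometries? How many kilocalories lie between one answer and the next?

A word on conventions comes before any energy: the level is B3LYP-D3(BJ)/def2-SVP in the gas phase and the energies are given in electronic energy, unless something else is named; a barrier is counted from the reactant at its lowest located minimum.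

For the allyl shift, on the geometries optimised at B3LYP-D3(BJ)/def2-SVP, the saddle point's and those of the minima on both sides, the barrier in electronic energy above the reactant at its lowest located minimum in the gas phase comes to 32.1 kcal/mol at B3LYP-D3(BJ)/def2-SVP, 33.2 kcal/mol at B3LYP/6-31G(d) and 38.2 kcal/mol at ωB97M-V/def2-TZVP.

The energy of the dienone relative to the ether is the next question. The optimisation level yields a reaction energy of 11.2 kcal/mol in electronic energy between the separate, relaxed molecules of the two sides at B3LYP-D3(BJ)/def2-SVP in the gas phase. The second level in the series has a reaction energy of 11.4 kcal/mol in electronic energy between the separate, relaxed molecules of the two sides at B3LYP/6-31G(d)//B3LYP-D3(BJ)/def2-SVP in the gas phase. With the third comes a reaction energy of 9.3 kcal/mol in electronic energy between the separate, relaxed molecules of the two sides at ωB97M-V/def2-TZVP//B3LYP-D3(BJ)/def2-SVP in the gas phase.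

Now the differences in the barrier, taken against the level of the geometries. In the calculation, going from B3LYP-D3(BJ)/def2-SVP to B3LYP/6-31G(d)//B3LYP-D3(BJ)/def2-SVP, in electronic energy in the gas phase, raises the barrier, counted from the reactant at its lowest located minimum, by 1.1 kcal/mol. For the remaining level, going from B3LYP-D3(BJ)/def2-SVP to ωB97M-V/def2-TZVP//B3LYP-D3(BJ)/def2-SVP, in electronic energy in the gas phase, raises the barrier, counted from the reactant at its lowest located minimum, by 6.2 kcal/mol.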